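Let us start where nothing has happened yet, with two separate molecules side by side. One is `O[CH:4]=[O:3]`: the carbon C4 carries a hydrogen and a hydroxyl group and is drawn with a double bond to the oxygen O3. The other is `N[C:5]#[C:7]O`: two carbons, C5 and C7, joined by a triple bond, with an amino group on C5 and a hydroxyl group on C7. Keep those two substituents apart in your mind, they sit on different ends of the alkyne.

Now look at the product, `N[C:5]1=[C:7](O)[CH:4](O)[O:3]1`. What has been made? A ring of four atoms: C5, C7, C4 and O3. To close it, two new bonds are needed. C7-C4 forms, a carbon-carbon bond between the hydroxyl-bearing alkyne carbon and the formyl carbon. C5-O3 forms, a carbon-oxygen bond between the amino-bearing carbon and the carbonyl oxygen. Inside the old partners, C4-O3 drops to a single bond, and C7-C5 is drawn as a double bond in the ring where a triple bond stood at the start. The reacting atoms of the transition state make up that same ring of four.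

So you have these questions to carry along the path. Do the two new bonds close together or one after the other? Where on the path does the transition state lie? How high is the climb?

Two conventions are needed to follow the atoms. On the bonds, bond orders are Wiberg bond orders in the IAO basis and charges are IAO charges. On the energies, barriers are counted from the complex of the two partners; unless something else is named they are given in electronic energy, in the gas phase, at B3LYP-D3(BJ)/def2-SVP.

Begin at the reactant end of the stretch and look at the two gaps that have to close, the one between C7 and C4 and the one between C5 and O3. The calculation finds that at 1% of the stretch of the path in which the bonds change the electronic energy at B3LYP-D3(BJ)/def2-SVP in the gas phase is 13.7 kcal/mol above the complex of the two partners, with C7-C4 at 2.32 Å (bond order 0.09), C5-O3 at 2.77 Å (0.02).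

Where is the top? According to the calculation, the transition state comes at 47% of the stretch of the path in which the bonds change. For the height the calculation gives a barrier of 39.8 kcal/mol in electronic energy above the complex of the two partners at B3LYP-D3(BJ)/def2-SVP in the gas phase. On the same geometries, the second method gives a barrier of 38.7 kcal/mol in electronic energy above the complex of the two partners at ωB97M-V/def2-TZVP//B3LYP-D3(BJ)/def2-SVP in the gas phase.

What do you look at next? Go past the top to the product side and look again at the same two contacts, this time with an eye on the oxygen end of the ring and on what the carbon-carbon contact has become. There the calculation finds that at 73% of the stretch of the path in which the bonds change the electronic energy at B3LYP-D3(BJ)/def2-SVP in the gas phase is 22.9 kcal/mol above the complex of the two partners, with C7-C4 at 1.52 Å (bond order 0.92), C5-O3 at 1.96 Å (0.53).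

You can now set the two points side by side yourself and read each contact across them. That leaves the question of sequence, and here the calculation speaks for the whole path: along the path C5-O3 lags behind C7-C4.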